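`COC(=O)C[C@:2]1(c2ccccc2)[CH2:3][C:5](=O)[O:7]1`

On the drawn reactant, C2 bears a phenyl ring and a methylene group that carries a methyl ester. C3 is an unsubstituted ring methylene, C5 is a carbonyl carbon, and O7 links C5 to C2. The reactant holds a four-membered ring. The step as drawn is `COC(=O)C[C@:2]1(c2ccccc2)[CH2:3][C:5](=O)[O:7]1>>COC(=O)C[C:2](c1ccccc1)=[CH2:3].O=[C:5]=[O:7]`. As drawn, from left to right, this step is a loss of carbon dioxide from a beta-lactone ([2+2] cycloreversion to an alkene). The drawing requires that C3-C5 and C2-O7 break. C3-C2 rises to a double bond, and O7-C5 rises to a double bond.

From these structures the forecaster expected the substituents to decide which bond moves first. Stretching C2-O7 should leave a positive charge on C2 that the phenyl ring would stabilise. Breaking C3-C5 first would put charge on a primary methylene, and the forecaster reasoned that nothing would stabilise it there. The forecaster concluded that C2-O7 would change ahead of C3-C5. It pictured a single continuous stage through one saddle, with no hidden intermediate. The forecaster judged that the transition state would sit roughly midway, neither early nor late. The forecaster also reasoned that two strong bonds breaking would push the barrier up, and it thought that the stabilisation at C2 would pull the barrier down again.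

For the energies that come next, barriers are counted from the minimum at the reactant end of the path; unless something else is named they are given in electronic energy, in the gas phase, at B3LYP-D3(BJ)/def2-SVP. As for the bonds, by bond order is meant the Wiberg bond order in the IAO basis, by charge the IAO charge.

The two ring bonds to watch are C2-O7 and C3-C5. 1% into the stretch of the path in which the bonds change, the electronic energy at B3LYP-D3(BJ)/def2-SVP in the gas phase stands at 8.4 kcal/mol above the minimum at the reactant end of the path; C3-C5 is 1.51 Å long (bond order 0.95), C2-O7 is 1.62 Å long (0.79). The next point to inspect again concerns C2-O7 and C3-C5. 49% into that stretch the energy stands at 27.3 kcal/mol; C3-C5 is 1.60 Å long (bond order 0.80), C2-O7 is 2.25 Å long (0.23). At 49% of that stretch the path is not yet at its end: the energy there lies 43.7 kcal/mol above the minimum at the product end of the path. The calculation gives a -16.4 kcal/mol reaction energy in electronic energy between the minima at the two ends of the path at B3LYP-D3(BJ)/def2-SVP in the gas phase.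

Where does the transition state lie? The transition state comes at 55% of the stretch of the path in which the bonds change. Concerning its position, the blind forecast that the transition state would be central holds: judged by how far the bond changes have come, the transition state is central.

Do the two ring bonds change together or one after the other? C2-O7 reaches half of its change at 34% of the stretch of the path in which the bonds change, while C3-C5 reaches half of its change at 68% of that stretch. The blind forecast that C2-O7 would change before C3-C5 along the path holds: along the path C3-C5 lags behind C2-O7. As for the form of the path, the forecast that the path would run in one stage holds: along the path the bonds change in one stage.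

How high is the climb to that transition state? The calculation finds a 27.8 kcal/mol barrier in electronic energy above the minimum at the reactant end of the path at B3LYP-D3(BJ)/def2-SVP in the gas phase. Beside it stands a 36.9 kcal/mol barrier in electronic energy above the minimum at the reactant end of the path at ωB97M-V/def2-TZVP//B3LYP-D3(BJ)/def2-SVP in the gas phase. The blind forecast of 36.0 kcal/mol for the barrier in electronic energy above the minimum at the reactant end of the path at B3LYP-D3(BJ)/def2-SVP in the gas phase came out 8.2 kcal/mol too high.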